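In `N#Cc1cccc(-c2ccc[c:8](-[c:5]3[n:3][o:7][c:6](=O)[o:9]3)c2)c1>>N#Cc1cccc(-c2ccc[c:8]([N:3]=[C:5]=[O:9])c2)c1.O=[C:6]=[O:7]`, C8-N3 forms. C8-C5, N3-O7 and C6-O9 break. As drawn, from left to right, this step is a loss of carbon dioxide from a dioxazolone to an isocyanate (the Lossen type).

The reactant is built from three rings in a row. A cyano group stands on a benzene ring; meta to it, a single bond links that ring to a second benzene ring; and meta to this link the second ring bears the heterocycle, a five-membered ring of two carbons, one nitrogen and two oxygens, with a third oxygen outside the ring as a carbonyl group. Within the heterocycle, C5 is bonded to the benzene ring carbon C8, to N3 and to O9, and it carries no hydrogen. N3 has no substituent beyond C5 and O7. C6 is the carbonyl carbon, bonded to O7 and O9 besides its outer oxygen. C8 has two ring neighbours, each bearing a hydrogen, and no atom of the step carries a formal charge.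

The product side holds two molecules. One is the isocyanate `N#Cc1cccc(-c2ccc[c:8]([N:3]=[C:5]=[O:9])c2)c1`, in which the benzene ring is attached through N3, where the reactant has it attached through C5. The other is carbon dioxide, `O=[C:6]=[O:7]`, whose carbon is C6. With N3-O7 and C6-O9 broken, the heterocycle is cut at two places: one fragment holds N3, C5 and O9, the other O7, C6 and the carbonyl oxygen. C5-O9 rises to a double bond, at the end of the isocyanate chain. O7-C6 rises to a double bond as well, the second of the two at C6.

The geometries come from B3LYP-D3(BJ)/def2-SVP and stay the same at both levels; the energies are electronic, in the gas phase; reaction energies are differences between the separate, relaxed molecules of the two sides. For this step the calculation gives a reaction energy of -39.9 kcal/mol at M06-2X/def2-TZVP and of -38.3 kcal/mol at ωB97M-V/def2-TZVP: a shift of +1.6 kcal/mol. Among the 256 steps counted for this class, the median shift is +1.6 kcal/mol, with eight of ten between +1.4 kcal/mol and +1.9 kcal/mol; this step is among those counted and lies inside that span. As to a further step of the class, its reaction energy at M06-2X/def2-TZVP plus 1.6 kcal/mol stands for the one at ωB97M-V/def2-TZVP, allowing 0.3 kcal/mol, that span's farthest reach from its median; such a margin covers the move from one level to the other and says nothing of the error left at the second. On this step -39.9 kcal/mol plus 1.6 kcal/mol gives -38.3 kcal/mol, which is the value computed at ωB97M-V/def2-TZVP to the tenth.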